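In `Fc1cc(F)cc(/[CH:9]=[CH:8]\[CH2:6][N:1]=[N+:7]=[N-:4])c1>>Fc1cc(F)cc([C@H:9]([N:4]=[N+:7]=[N-:1])[CH:8]=[CH2:6])c1`, the bond to be made is N4-C9 and the bond to be broken is N1-C6. As drawn, from left to right, this step is a [3,3]-sigmatropic shift of an allylic azide (Winstein rearrangement). The reactant is an azide on a three-carbon chain: C6 is a methylene carbon bonded to N1, and C8 links it to C9, which bears a phenyl ring with two fluorine atoms meta to each other. C8 and C9 share a double bond, drawn with C6 and the phenyl ring cis across it. The azide is drawn as N1, N7, N4, with the formal positive charge on N7 and the formal negative charge on N4. In the product, N4 is the nitrogen bonded to carbon, and N1 is the terminal nitrogen with the formal negative charge. C6-C8 rises to a double bond, and C8-C9 drops to a single bond. C6 is now the terminal methylene of a vinyl group. C9 in the product carries four different groups: hydrogen, the phenyl ring, the azide through N4 and the vinyl group through C8, and the drawing gives it one configuration. The zero of every barrier is the reactant at its lowest located minimum; all barriers rest on electronic energies from B3LYP-D3(BJ)/def2-SVP; nothing was optimised in a solvent model: the gas-phase geometries are kept, and the energy in such a model is computed on them as they are. For this step a barrier of 26.9 kcal/mol in the gas phase stands beside one of 26.2 kcal/mol in a conductor-like polarizable continuum model of toluene; that makes a shift of -0.7 kcal/mol. Taking the 140 counted steps of the class together, the barrier shifts by a median of -0.9 kcal/mol, in eight of ten steps by -1.4 kcal/mol to -0.4 kcal/mol; this step belongs to those counted and lies within that span. If a further step of this class is in question, take 0.9 kcal/mol off the value in the gas phase, and the result estimates that step's barrier in the conductor-like model of toluene, plus or minus 0.5 kcal/mol, the farthest that the span runs from its median; the margin speaks of the shift alone and leaves open whether the continuum model is right; with 0.5 kcal/mol of margin on 0.9 kcal/mol, eight cases of ten share the sign of the shift, while its size runs from -1.4 kcal/mol to -0.4 kcal/mol. For the step at hand, 26.9 kcal/mol less 0.9 kcal/mol gives 26.0 kcal/mol, while the conductor-like model of toluene gives 26.2 kcal/mol; the gap, 0.2 kcal/mol, lies inside the margin; without the 0.9 kcal/mol of the rule the gap is 0.7 kcal/mol.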